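Which bonds have to be made and broken, and between which labelled atoms, in `CCO[C:3](=[CH2:5])[N-:7][N+:2]#[C:9]c1ccccc1>>CCO[C:3]1=[N:7][N:2]=[C:9](c2ccccc2)[CH2:5]1`? As drawn, from left to right, this step is a 1,5-electrocyclisation of an N-vinyl nitrile imine. One bond is new on the product side, C9-C5, and no bond breaks as drawn. The reactant is an open chain of five heavy atoms from C5 to C9. C5, a methylene end with two hydrogens, is double-bonded to C3. C3 carries the ethoxy group through its oxygen and is also bonded to N7. N7 bears the formal negative charge and is bonded to N2, which bears the formal positive charge and is triple-bonded to C9. C9 carries the phenyl ring. The product has no formal charges and is a five-membered ring of C3, N7, N2, C9 and C5, with its two nitrogens adjacent. The ethoxy group stands on C3 and the phenyl ring on C9, and the methylene carbon C5 links these two ring carbons. C3-C5 drops to a single bond. N7-C3 rises to a double bond. C9-N2, drawn triple in the reactant, is drawn double in the ring.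

The energies are electronic, in the gas phase; by reaction energy is meant the difference between the reactant and the product, each at its lowest located minimum; both levels are run on one set of geometries, from B3LYP-D3(BJ)/def2-SVP. For this step the calculation gives a reaction energy of -43.9 kcal/mol at B3LYP/def2-SVP and of -45.7 kcal/mol at B3LYP-D3(BJ)/def2-SVP, a shift of -1.8 kcal/mol. Among the 133 steps counted for this class, shifts run from -2.1 kcal/mol to -0.7 kcal/mol in eight cases of ten, with a median of -1.5 kcal/mol; among those counted, this step lies inside that span. With a further step of this class in hand, the class's rule gives that step's reaction energy at B3LYP-D3(BJ)/def2-SVP as the one at B3LYP/def2-SVP less 1.5 kcal/mol; 0.8 kcal/mol is the margin, as far as that span reaches from the median; the margin is on the shift between the two levels alone, not on how accurate either level is. Worked on this step, -43.9 kcal/mol less 1.5 kcal/mol makes -45.4 kcal/mol, where B3LYP-D3(BJ)/def2-SVP gives -45.7 kcal/mol; the difference, 0.3 kcal/mol, is inside the margin. B3LYP-D3(BJ)/def2-SVP puts this step's reaction energy too high: on the same geometries ωB97M-V/def2-TZVP gives -56.5 kcal/mol.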